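How much does the barrier of this step depend on the level of theory: `CC1(C)C[C@@:5]2(C)[N:6]=[N:7][C@@H:8]1[N:3]=[N:2]2>>CC1(C)C[C:5](C)=[N:6][N:7]=[CH:8]1.[N:3]#[N:2]`?

Two bonds have to break, C5-N2 and N3-C8. No new bond forms between atoms that were apart; everything else is a change of order. C5-N6 rises to a double bond, and so does C8-N7, while N7-N6 drops to a single bond. N2-N3, a double bond in the reactant, ends as the triple bond of the departing dinitrogen.

Now look at the reactant once more. C5 carries a methyl group and C8 a hydrogen, and three bridges join these two carbons: the N6-N7 unit, the N2-N3 unit, and a carbon bridge made of a methylene and a carbon with two methyl groups. The product keeps a ring of six atoms, with C5, N6, N7 and C8 in a row and the carbon bridge closing it. The step drawn here, read from left to right, is a retro-Diels-Alder loss of dinitrogen from the bicyclic adduct of an azine and an alkene.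

The saddle point and the minima on both sides were optimised at B3LYP-D3(BJ)/def2-SVP in gas phase. The other two levels, B3LYP/def2-SVP and ωB97X-D/def2-TZVP, are single points on those same geometries: they take the structures as they stand and optimise nothing again. Two things are open, then. What does going from the geometry's own level to each of the others do to the barrier? And how high does the barrier stand at each level?

One convention comes before any number: unless something else is named, an energy here is an electronic energy at B3LYP-D3(BJ)/def2-SVP in the gas phase, and a barrier is counted from the reactant at its lowest located minimum.

Start with the dispersion term. At B3LYP-D3(BJ)/def2-SVP, in electronic energy, the D3(BJ) dispersion term moves the barrier, counted from the reactant at its lowest located minimum, by 0.3 kcal/mol, which counts as about the same. The other single point brings a new name on both sides of the slash, and we take it next. In electronic energy in the gas phase, the change from B3LYP-D3(BJ)/def2-SVP to ωB97X-D/def2-TZVP//B3LYP-D3(BJ)/def2-SVP raises the barrier, counted from the reactant at its lowest located minimum, by 3.1 kcal/mol.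

How high, then, is the barrier itself? On the geometries optimised at B3LYP-D3(BJ)/def2-SVP, the saddle point's and those of the minima on both sides, the barrier in electronic energy above the reactant at its lowest located minimum in the gas phase comes to 9.9 kcal/mol at B3LYP-D3(BJ)/def2-SVP, 9.6 kcal/mol at B3LYP/def2-SVP and 12.9 kcal/mol at ωB97X-D/def2-TZVP.

Now the reaction energy, taken in the same order of levels. The calculation arrives at a reaction energy in electronic energy between the separate, relaxed molecules of the two sides at B3LYP-D3(BJ)/def2-SVP in the gas phase that comes to -32.5 kcal/mol. Next comes a reaction energy in electronic energy between the separate, relaxed molecules of the two sides at B3LYP/def2-SVP//B3LYP-D3(BJ)/def2-SVP in the gas phase that comes to -37.9 kcal/mol. The final entry is a reaction energy in electronic energy between the separate, relaxed molecules of the two sides at ωB97X-D/def2-TZVP//B3LYP-D3(BJ)/def2-SVP in the gas phase that comes to -36.7 kcal/mol.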